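The groups on and next to the reacting atoms can be read straight off the drawing: `FC(F)[C:6]([CH:3]=[C:9]=[O:10])=[O:1].CS(=O)(=O)/[N:2]=[CH:5]/C>>CS(=O)(=O)[N:2]1[C:9](=[O:10])[CH:3]=[C:6](C(F)F)[O:1][C@H:5]1C`. As drawn, from left to right, this step is a [4+2] cycloaddition of an alpha-oxoketene with an imine to a 2,3-dihydro-1,3-oxazin-4-one.

In the left-hand molecule, C6 is a ketone carbon: it carries O1 by a double bond, a difluoromethyl group and C3. C3 bears one hydrogen and is doubly bonded to C9, the ketene carbon, which carries O10. The right-hand molecule is an imine. Its nitrogen, N2, bears a methanesulfonyl group and is doubly bonded to C5, and C5 carries one hydrogen and a methyl group. The chain O1, C6, C3, C9 has O1 and C9 as its end atoms, and these are the atoms that meet C5 and N2.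

The right-hand side is a single molecule, a six-membered ring with the atoms N2, C9, C3, C6, O1 and C5 in that order. Two bonds are new on this side: O1-C5 forms and C9-N2 forms. Every connection between atoms in the two reactants remains, and what is gone is drawn double-bond character. O1-C6 drops to a single bond, C3-C9 drops to a single bond, and C5-N2 drops to a single bond, while C6-C3 rises to a double bond. N2 now carries C9, C5 and the sulfonyl sulfur. C5 now has four different neighbours, namely O1, N2, the methyl group and hydrogen, and the product is drawn with one defined configuration at this centre.

A reaction energy is the difference between the separate, relaxed molecules of the two sides; the energies are electronic, in the gas phase; the geometries come from B3LYP-D3(BJ)/def2-SVP and stay the same at both levels. This step's reaction energy reads -38.4 kcal/mol at B3LYP-D3(BJ)/def2-SVP and -33.1 kcal/mol at ωB97M-V/def2-TZVP; that is a shift of +5.3 kcal/mol. In this class, with 40 steps counted, the shift has its median at +5.5 kcal/mol; +2.3 kcal/mol to +6.3 kcal/mol holds eight of ten; this step, one of those counted, lies inside that span. For a further step of this class, add 5.5 kcal/mol to its reaction energy at B3LYP-D3(BJ)/def2-SVP to estimate the one at ωB97M-V/def2-TZVP, give or take 3.2 kcal/mol, that span's farthest reach from its median; it is the shift's spread that the margin measures: how near either level comes to the true value is another matter. Worked on this step, -38.4 kcal/mol plus 5.5 kcal/mol makes -32.9 kcal/mol; the calculation at ωB97M-V/def2-TZVP has -33.1 kcal/mol; the difference, 0.2 kcal/mol, is inside the margin.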